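The alkyne `CS[C:8]#[C:3]C` carries a methylthio group on C8 and a methyl group on C3. The ketene `O=[C:5]=[CH2:9]` has a methylene end at C9, and C5 is its central carbon, with the oxygen on it. The reaction as drawn is `O=[C:5]=[CH2:9].CS[C:8]#[C:3]C>>CS[C:8]1=[C:3](C)[C:5](=O)[CH2:9]1`. As drawn, from left to right, this step is a [2+2] cycloaddition of a ketene with an alkyne to a cyclobutenone. The product `CS[C:8]1=[C:3](C)[C:5](=O)[CH2:9]1` contains a four-membered carbon ring. Two bonds form, and both join the ketene to the alkyne. C9-C8 forms between the methylene end of the ketene and the sulfur-bearing carbon of the alkyne. C5-C3 forms between the central carbon of the ketene and the methyl-bearing carbon of the alkyne. C9-C5, drawn double in the ketene, drops to a single bond. C3-C8, drawn triple in the alkyne, is drawn double in the product. In the product C5 is the ketone carbon of the ring. Geometries, harmonic frequencies and energies are all computed at B3LYP-D3(BJ)/def2-SVP in the gas phase; the class is one in which two molecules become one; the two reaction energies told here are taken between the separate, relaxed molecules of the two sides, as the product side's energy less the reactant side's; free energies are for ideal gases at 298.15 K, each species at 1 atm. In electronic energy the reaction energy is -46.1 kcal/mol, in free energy -29.0 kcal/mol: this step's correction comes to +17.1 kcal/mol. Two molecules end as one, so free motion has turned into vibration: the entropy term alone comes to +13.6 kcal/mol; beside the entropy term stands +3.5 kcal/mol of zero-point energy and thermal enthalpy. Taking every class together, over 22,021 computed steps in which two molecules become one, none larger than 28 non-hydrogen atoms, the correction has a median of +18.1 kcal/mol, and four in five lie between +16.1 kcal/mol and +19.7 kcal/mol; a step of an unknown class can go by this: add 18.1 kcal/mol to its electronic reaction energy, give or take 2.0 kcal/mol. That margin comes from the classes counted, most of them cycloadditions, and does not hold for every class: many steps that join two molecules add only about 15 kcal/mol. Within the class, over 76 counted steps, the correction has its median at +15.9 kcal/mol; +15.0 kcal/mol to +17.3 kcal/mol holds four of five; this step's own correction lies inside that range. The reaction energy in free energy of a further step of this class is estimated by its electronic reaction energy plus 15.9 kcal/mol, the margin being 1.4 kcal/mol, as far as that range reaches from the median; it is the correction's spread that the margin measures: how accurate the reaction energy is at this level is another matter. On this step the coarser rule gives -28.0 kcal/mol against -29.0 kcal/mol computed: 1.0 kcal/mol apart, inside the coarser rule's margin of 2.0 kcal/mol. The class's rule on this step: -46.1 kcal/mol plus 15.9 kcal/mol gives -30.2 kcal/mol, 1.2 kcal/mol from the computed -29.0 kcal/mol, inside the class's margin of 1.4 kcal/mol; of the two the rule by the count of molecules lands nearer.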